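For the step `c1ccc(-[c:8]2nc[cH:3][n:2][n:5]2)cc1.C[C:7]#[CH:1]>>C[c:7]1[cH:3]cn[c:8](-c2ccccc2)[cH:1]1.[N:2]#[N:5]`, which bonds change, how high is the barrier in two kinds of calculation, and what does that say for a next step of the same class?

C8-C1 and C3-C7 have to form, and C8-N5 and N2-C3 have to break. As drawn, from left to right, this step is a Diels-Alder reaction of a triazine or pyridazine with an alkyne in which dinitrogen leaves in the same kinetic step. From the saddle point the path followed at this level leads down to the aromatic ring and dinitrogen and passes the bicyclic adduct's geometry without stopping at a minimum.

One reactant, `c1ccc(-[c:8]2nc[cH:3][n:2][n:5]2)cc1`, is a triazine: a six-membered ring of three nitrogen and three carbon atoms, with a phenyl group on C8. C8 stands between N5 and the unlabelled ring nitrogen and carries no hydrogen. C3 bears one hydrogen and is bonded to N2, and N2 and N5 are neighbours in the ring. C8 and C3 lie opposite each other in that ring. The other reactant, `[CH:1]#[C:7]C`, is propyne: C1 is the terminal alkyne carbon and bears a hydrogen, C7 bears the methyl group, and C1-C7 is the triple bond. The product `C[c:7]1[cH:3]cn[c:8](-c2ccccc2)[cH:1]1` is a pyridine, whose new six-membered ring holds one nitrogen atom. In it C1, with its hydrogen, stands between the phenyl-bearing C8 and the methyl-bearing C7, and C7 has C3 as its other ring neighbour. N2 and N5 leave the ring as the pair `N#N`.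

Electronic energies in the gas phase, barriers from the separated molecules; both levels on geometries from B3LYP-D3(BJ)/def2-SVP. At M06-2X/def2-TZVP this step's barrier is 25.0 kcal/mol, at ωB97M-V/def2-TZVP 24.3 kcal/mol: a move by -0.7 kcal/mol. In its class 296 steps are computed alike, median move -0.5 kcal/mol; between -1.0 kcal/mol and -0.1 kcal/mol fall eight of ten moves: this step lies inside that span. Little comes from the class's median move, -0.5 kcal/mol, so look to the allowance; the ωB97M-V/def2-TZVP barrier of a next step computed alike is estimated from its M06-2X/def2-TZVP barrier by adding the class's median, and 0.5 kcal/mol is the allowance: of the steps counted, eight of ten or more bear that out. By themselves this step's two barriers differ by 0.7 kcal/mol; adding the median gives 24.5 kcal/mol and leaves 0.2 kcal/mol: within the allowance. This step belongs to the 296 steps counted.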